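Start with what sits on the reacting atoms in `C[C@:2]12C(CO)=[CH:5][C@H:7]([N:8]=[N:6]1)[N:10]=[N:9]2>>C[c:2]1c(CO)[cH:5][cH:7][n:8][n:6]1.[N:10]#[N:9]`: C2 carries a methyl group, C7 a hydrogen, and the carbon between C2 and C5 carries a hydroxymethyl group, while C5 has a hydrogen. As drawn, from left to right, this step is a retro-Diels-Alder loss of dinitrogen from the bicyclic adduct of an azine and an alkyne. Left side, one molecule: C2 and C7 are the bridgeheads, linked by three bridges of two atoms each, namely N6 double-bonded to N8, N9 double-bonded to N10, and C5 double-bonded to the carbon with the hydroxymethyl group. N6 and N9 both sit on C2; N8 and N10 both sit on C7. Right side, two molecules. One, `C[c:2]1[n:6][n:8][cH:7][cH:5]c1CO`, is a six-membered ring with two adjacent nitrogens, a methyl group on one ring carbon and a hydroxymethyl group on the neighbouring ring carbon. The other, `[N:10]#[N:9]`, is dinitrogen. C2-N9 breaks and N10-C7 breaks, and N9 and N10 are that dinitrogen, their bond double on the left and triple on the right. No pair of atoms is newly joined on the product side. C2-N6, C7-N8 and C7-C5, single on the left, gain double-bond character in the new ring. N8-N6, double on the left, is the ring bond between the adjacent nitrogens on the right. One set of geometries, optimised at B3LYP-D3(BJ)/def2-SVP, serves both levels; reaction energies are differences between the separate, relaxed molecules of the two sides; electronic energies in the gas phase are used throughout. For this step the calculation gives a reaction energy of -62.9 kcal/mol at M06-2X/def2-TZVP and of -61.0 kcal/mol at ωB97M-V/def2-TZVP: a shift of +1.9 kcal/mol. In this class, with 54 steps counted, the median shift is +2.0 kcal/mol and eight of ten fall between +1.7 kcal/mol and +2.2 kcal/mol; this step is among those counted and lies inside that span. As to a further step of the class, the reaction energy at ωB97M-V/def2-TZVP is estimated as the one at M06-2X/def2-TZVP plus 2.0 kcal/mol; 0.3 kcal/mol is the margin, as far as that span reaches from the median; it is the shift's spread that the margin measures: how near either level comes to the true value is another matter. Worked on this step, -62.9 kcal/mol plus 2.0 kcal/mol makes -60.9 kcal/mol; the value computed at ωB97M-V/def2-TZVP is -61.0 kcal/mol, 0.1 kcal/mol away, inside the margin; taken over unchanged, the value at M06-2X/def2-TZVP would lie 1.9 kcal/mol from the one at ωB97M-V/def2-TZVP.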